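Before trusting any number, look at what is drawn. The azide `N#CC[N:7]=[N+:6]=[N-:8]` carries a cyanomethyl group on N7, N6 stands in the middle of the nitrogen chain, and N8 is the bare terminal nitrogen. The cyano group sits on the carbon attached to N7. The alkyne `C[C:3]#[C:1]c1ccco1` has a methyl group on C3 and a furan ring on C1. This drawing leaves open which nitrogen meets which carbon, and two answers exist. Three things have to be known: which bonds each path makes, what each transition state looks like, and what barrier each path has.

Start with the bonds. Path 2 is drawn as `N#CC[N:7]=[N+:6]=[N-:8].C[C:3]#[C:1]c1ccco1>>C[c:3]1[n:8][n:6][n:7](CC#N)[c:1]1-c1ccco1`: here N7-C1 forms and N8-C3 forms. Its product has the furan ring on C1, next to N7 with its cyanomethyl group, and the methyl group on C3, next to N8. Path 1 is drawn as `N#CC[N:7]=[N+:6]=[N-:8].C[C:3]#[C:1]c1ccco1>>C[c:3]1[n:7](CC#N)[n:6][n:8][c:1]1-c1ccco1`: here N7-C3 forms and N8-C1 forms. Its product has the methyl group on C3 next to N7 and the furan ring on C1 next to N8. Each product, as drawn, holds a five-membered ring.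

What, from the structures alone, might tell the two apart? The forecaster reasoned that the cyanomethyl group would draw electron density from the azide and lower its empty orbital. The forecaster argued that the furan ring would raise the filled orbital of the alkyne. It reasoned that this filled orbital should meet that empty orbital. The forecaster thought that the filled orbital would have its larger lobe on C3 and that the empty orbital would have its larger lobe on N8. The forecaster expected that matching the large lobes would pair N8 with C3 and N7 with C1. The forecaster expected that path 2 would have the lower barrier.

Unless something else is named, barriers are counted from the separated molecules and given in electronic energy, in the gas phase, at ωB97M-V/def2-TZVP//B3LYP-D3(BJ)/def2-SVP. The blind forecast that path 2 would have the lower barrier does not hold: the barrier in electronic energy above the separated molecules at ωB97M-V/def2-TZVP//B3LYP-D3(BJ)/def2-SVP in the gas phase on path 1, 19.0 kcal/mol, and that on path 2, 18.4 kcal/mol, are about the same.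

Two heights say nothing yet about the structures at the top, and a sceptic asks what those look like. Take the saddle point reached through N7-C1 and N8-C3. Are its two new contacts equal in length? N8-C3 at the transition state of path 2, 2.13 Å, is shorter than N7-C1, 2.27 Å. Asking the same of the other saddle point brings lengths of 2.24 Å for N7-C3 and 2.21 Å for N8-C1 at the transition state of path 1.

Is a difference in length a difference in bonding? That takes a second gauge, and here bond orders are Wiberg bond orders in the IAO basis, at B3LYP-D3(BJ)/def2-SVP. How far has each new bond come on path 2? N7-C1 has covered 19% of the way to its product bond order at the transition state of path 2, and N8-C3 has covered 23% of the way to its product bond order. Does either bond stand out? At the transition state of path 2, N8-C3 and N7-C1 are about equally far along. Path 1 faces that test too. N7-C3 has covered 20% of the way to its product bond order at the transition state of path 1, and N8-C1 has covered 22% of the way to its product bond order. Once again, does either stand out? N8-C1 and N7-C3 are about equally far along at the transition state of path 1.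

Where on the way from the separate molecules to the ring do these saddle points sit? The transition state is early in both paths.

Back to the two barriers: how wide is the gap between them? The barrier in electronic energy above the separated molecules at ωB97M-V/def2-TZVP//B3LYP-D3(BJ)/def2-SVP in the gas phase of path 2 and that of path 1 lie 0.6 kcal/mol apart, which counts as about the same. Can a single path be named from that? Path 2 and path 1 lie too close to name a winner.

How do the two products compare with the separated molecules? The reaction energy in electronic energy between the separate, relaxed molecules of the two sides at ωB97M-V/def2-TZVP//B3LYP-D3(BJ)/def2-SVP in the gas phase on path 1, -74.5 kcal/mol, and that on path 2, -73.9 kcal/mol, are about the same.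

One check remains: what does the method behind the geometries say of these two barriers? The barrier in electronic energy above the separated molecules at B3LYP-D3(BJ)/def2-SVP in the gas phase on path 1, 13.3 kcal/mol, is higher than that on path 2, 12.1 kcal/mol.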